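Formic acid `O=[CH:1]O` carries on C1 a carbonyl oxygen, a hydroxyl group and the hydrogen H1. The enol `C[C:7](C)=[C:9](C)O` has C9 and C7 joined by a double bond; C9 bears a hydroxyl group and a methyl group, and C7 bears two methyl groups. The reaction as drawn is `O=[CH:1]O.C[C:9](O)=[C:7](C)C>>C[C:9](O)([C:1](=O)O)[CH:7](C)C`. H1 passes from C1 to C7, and C1 attaches to C9, the carbon that already holds a hydroxyl group. Two bonds form, C7-H1 and C9-C1; one breaks, C1-H1; and C9-C7 drops to a single bond. No bond to oxygen changes, and C1 keeps both of its oxygen atoms. In the drawn product C9 holds a hydroxyl group, a methyl group, the carboxylic acid group built on C1, and C7, while C7 holds the former H1 and two methyl groups. At the transition state the reacting atoms C1, H1, C7 and C9 form a ring of four atoms.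

The forecaster reasoned that the enol would be electron-rich at C7 and that C9 could bear positive charge. It thought the formyl hydrogen weakly acidic, and it expected a carbanion-like C1 once that hydrogen left as a proton. The forecaster concluded that C1-H1 would change before C9-C1. The forecaster argued that closure of C9-C1 would then join a carbanion-like C1 to a cationic C9, and it expected this closure only behind the saddle point. The path was thought to run in two stages around one transition state. The forecaster pictured the hydrogen transfer largely done at the saddle point while C9-C1 was still long, and it judged the transition state central. The forecaster reasoned that a strong carbon-hydrogen bond and a poor four-centre geometry would raise the barrier, and it thought the hydroxyl group on C9 would lower it somewhat.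

Now the path is followed from the reactant end to the product end, bond by bond. Barriers are counted from the complex of the two partners; unless something else is named they are given in electronic energy, in the gas phase, at B3LYP-D3(BJ)/def2-SVP. Bond orders are Wiberg bond orders in the IAO basis. Three bonds are to be watched along the way: C7-H1, C9-C1 and C1-H1, each by its length and its bond order. At 28% of the stretch of the path in which the bonds change the electronic energy at B3LYP-D3(BJ)/def2-SVP in the gas phase is 50.1 kcal/mol above the complex of the two partners, with C7-H1 at 2.12 Å (bond order 0.00), C9-C1 at 1.98 Å (0.30), C1-H1 at 1.11 Å (0.88).

The summit of the profile is the next place to look. Where does the transition state lie? The transition state lies at 60% of the stretch of the path in which the bonds change. The blind forecast that the transition state would be central does not hold: judged by how far the bond changes have come, the transition state is early. Its height comes out as a barrier of 70.8 kcal/mol in electronic energy above the complex of the two partners at B3LYP-D3(BJ)/def2-SVP in the gas phase. Beside it stands a barrier of 67.2 kcal/mol in electronic energy above the complex of the two partners at ωB97M-V/def2-TZVP//B3LYP-D3(BJ)/def2-SVP in the gas phase. The blind forecast of 45.0 kcal/mol for the barrier in electronic energy above the complex of the two partners at B3LYP-D3(BJ)/def2-SVP in the gas phase came out 25.8 kcal/mol too low.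

Do the bonds change together or one after the other? C9-C1 reaches half of its change at 42% of the stretch of the path in which the bonds change, and C1-H1 reaches half of its change at 71% of that stretch. C7-H1 reaches half of its change at 72% of that stretch. Along the path C7-H1 lags behind C9-C1. The sequence: the blind forecast that C1-H1 would change before C9-C1 along the path does not hold: along the path C1-H1 lags behind C9-C1. The forecast that the path would run in two stages does not hold: the path runs in one stage. And at the transition state itself, how do the three bonds stand against each other? At the transition state, C7-H1 is less advanced than C9-C1, and at the transition state, C1-H1 is less advanced than C9-C1. C1-H1 and C7-H1 are about equally far along at the transition state.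

The far side of the summit is read from the same three bonds. At 96% of the stretch of the path in which the bonds change the electronic energy at B3LYP-D3(BJ)/def2-SVP in the gas phase is 25.1 kcal/mol above the complex of the two partners, with C7-H1 at 1.12 Å (bond order 0.84), C9-C1 at 1.52 Å (0.91), C1-H1 at 1.75 Å (0.07). At 96% of that stretch the path is not yet at its end: the energy there lies 36.0 kcal/mol above the minimum at the product end of the path. The step has a reaction energy in electronic energy between the minima at the two ends of the path at B3LYP-D3(BJ)/def2-SVP in the gas phase that comes to -10.9 kcal/mol.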